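`C=[C:2](N)/[N:5]=[C:4](/N)[N:1](C)C`

The bonds to be made and broken, N1-C2, C2-N5 and N1-C4, stand between the labelled atoms of `C=[C:2](N)/[N:5]=[C:4](/N)[N:1](C)C>>C=[C:2](N)[N:1](C)C.N[C:4]#[N:5]`. The steps classed with this one are steps that start from one molecule, taken from a public data set and computed anew; they share one pattern of bonds with it: a carbon-nitrogen bond forms, two carbon-nitrogen bonds break and a carbon-nitrogen double bond becomes a triple bond. For the class it counts which bonds change and which of them share an atom, nothing else in the molecule; no member has more than 9 non-hydrogen atoms.

What sits at these atoms in the reactant? C2 carries a methylene end through a carbon-carbon double bond, an amino group and N5. N5 bears no hydrogen: it has a single bond to C2 and a double bond to C4. C4 carries three nitrogens, namely N5, an amino group and N1. N1 is the nitrogen of a dimethylamino group, with two methyl groups and C4 as its neighbours.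

How do the reacting atoms connect in the step? N1 gives up C4 and takes up C2, and N5 gives up C2. At the saddle point N1, C2, N5 and C4 form a ring of four atoms.

What comes out? Two molecules do. In `C=[C:2](N)[N:1](C)C` the new bond is N1-C2, and C2 now bears the dimethylamino group in place of N5. In `[N:5]#[C:4]N` C4 bears the amino group and a triple bond to N5, and N5 has C4 as its sole neighbour.

On geometries from B3LYP-D3(BJ)/def2-SVP throughout: electronic energies in the gas phase, with barriers from the minimum at the reactant end of the path.

The barrier of this step: 79.4 kcal/mol at B3LYP/def2-SVP; 77.7 kcal/mol at B3LYP-D3(BJ)/def2-SVP; the move, -1.7 kcal/mol. In its class, 36 steps computed alike, the same change comes to -0.8 kcal/mol in the median and to between -1.7 kcal/mol and -0.1 kcal/mol in eight of ten: this step lies at the lower edge of that span. The class moves by -0.8 kcal/mol in the median, by less than its allowance; on a single step the median may help or not; for a next step of this class computed alike, add the class's median to its barrier at B3LYP/def2-SVP and allow 0.9 kcal/mol either way for the barrier at B3LYP-D3(BJ)/def2-SVP: of the steps counted, eight of ten or more bear that out. If nothing is added, this step's barrier at B3LYP/def2-SVP is 1.7 kcal/mol off the one at B3LYP-D3(BJ)/def2-SVP; adding the median gives 78.6 kcal/mol and leaves 0.9 kcal/mol: within the allowance. This step is one of the 36 steps counted.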